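What could the forecaster see, and what was hidden from it? It saw the drawn structures, the list of bonds that change, and the method and medium to be used. It saw nothing that a calculation returns. The reactant is `C[C:2](C[C:6](=O)[O:5]N)=[O:9]`, an open chain, and the product is `C[C@@:2]1([O:5]N)C[C:6](=O)[O:9]1`, in which C2, the methylene carbon, C6 and O9 make up a ring of four atoms. Between the two drawings C2-O5 forms, C6-O9 forms and C6-O5 breaks, while C2-O9 drops to a single bond. The four reacting atoms C2, O9, C6 and O5 make a ring of four at the saddle point.

What did the forecaster make of this? The forecaster reasoned that an exchange among four centres should align its orbitals poorly, so the barrier should be high for a step of this kind. It thought that the aminooxy oxygen might leave with some ease and that the methyl group on C2 might steady positive character there. The forecaster judged neither help to be enough to make the step easy. It reasoned that the product should lie above the reactant in energy, so the transition state should resemble the product. The forecaster pictured C6-O5 as well stretched, and it expected C6-O9 to be close to an ordinary single bond of an ester, with the new ring largely assembled while O5 was still departing toward C2.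

What has to be known to test this? The geometry comes before anything else. At the saddle point the calculation gives lengths of 1.65 Å for C2-O5 and 2.10 Å for C6-O9 and 1.98 Å for C6-O5 at the transition state. On the two bonds at C6: C6-O9 at the transition state, 2.10 Å, is longer than C6-O5, 1.98 Å.

Lengths alone do not tell how far a bond has changed, and that question needs a definition: the charges are IAO charges and the bond orders are of Wiberg's kind, in the IAO basis, at B3LYP-D3(BJ)/def2-SVP on the data set's geometries. On the new bond at C2: C2-O5 has made 63% of its change in bond order at the transition state. On the two bonds at C6: C6-O9 has made 26% of its change in bond order, and C6-O5 has made 69% of its change in bond order. For the three as a group, on average the three forming and breaking bonds stand at 53% of their change in bond order. The calculation also gives a synchronicity of 0.75 at the transition state. And the carbonyl bond of the ketone? There the calculation gives a bond order of 1.28 for C2-O9 at the transition state.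

How high is the climb? An energy means nothing until its convention is fixed: what follows is electronic energy at B3LYP-D3/TZVP in the gas phase wherever nothing else is named, with each barrier counted from the reactant as the data set optimised it on its own. The RGD1 data set reports no path followed from this saddle point at a DFT level; it assigned the saddle point to this reaction with a trained classifier; the energies, at B3LYP-D3/TZVP, are the set's own, and the bond orders and charges are ours, at B3LYP-D3(BJ)/def2-SVP on the set's geometries. With that said, the calculation gives a barrier of 62.0 kcal/mol in electronic energy at B3LYP-D3/TZVP in the gas phase (above the reactant as the data set optimised it on its own). For the balance of the two sides it gives a reaction energy of 16.2 kcal/mol in electronic energy at B3LYP-D3/TZVP in the gas phase (between the molecules of the two sides, each as the data set optimised it on its own). For the way back it gives a 45.8 kcal/mol reverse barrier in electronic energy at B3LYP-D3/TZVP in the gas phase (above the product as the data set optimised it on its own).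

Now the verdicts, item by item. On the breaking bond: the blind forecast of 1.95 Å for C6-O5 at the transition state is 0.03 Å shorter than the calculated value and counts as a hit. On the bond that closes the ring: the forecast of 1.65 Å for C6-O9 is 0.45 Å shorter than the calculated value. On the position of the transition state: the blind forecast that the transition state would be late does not hold: the transition state is central. On the barrier: the blind forecast of 45.0 kcal/mol for the barrier in electronic energy at B3LYP-D3/TZVP in the gas phase (above the reactant as the data set optimised it on its own) lies 17.0 kcal/mol under the calculated value.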